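`C[Si](C)(C)[C:2](=[CH2:6])[CH2:3][O:7][S@@:8](C)=O>>C[Si](C)(C)[C:2]([CH2:6][S@:8](C)(=O)=[O:7])=[CH2:3]`

`C[S@:8](=O)[O:7][CH2:3][C:2](c1ccc(Br)cc1)=[CH2:6]>>C[S@@:8](=O)([CH2:6][C:2](c1ccc(Br)cc1)=[CH2:3])=[O:7]`

Each of the two reactions drawn here, read from left to right, is a [2,3] rearrangement of an allyl sulfinate to an allyl sulfone.

The two structures differ in one group, the one on C2. The trimethylsilyl member carries a silicon with three methyl groups there; the 4-bromophenyl member carries a benzene ring there, bound through one ring carbon, with bromine para to that carbon. Each reactant is an allyl sulfinate. C6 is a terminal methylene, double-bonded to C2; C2 is also bonded to the methylene C3; C3 carries O7, and O7 is bonded to S8. S8 holds a methyl group and a second oxygen. In both reactions C6-S8 forms and C3-O7 breaks, in the same step. C2-C3 rises to a double bond, C6-C2 drops to a single bond, and O7-S8 rises to a double bond. At the transition state the reacting atoms form a ring of five atoms: S8, O7, C3, C2 and C6. The changed group sits on C2, which forms and breaks no bond as drawn: it lies next to C3 and C6, the two carbons where a bond is lost and a bond is made. Each product is an allyl sulfone: S8 carries the methyl group, two oxygens and C6, and C3 is the terminal methylene.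

Which barrier is the lower is said only for gaps over 1.0 kcal/mol; the numbers compared are barriers at B3LYP-D3(BJ)/def2-SVP in the gas phase; the zero of both barriers is the reactant at its lowest located minimum; both kinds of energy rest on the geometries computed at B3LYP-D3(BJ)/def2-SVP, and the harmonic frequencies are computed there too; for the free energies every molecule counts as an ideal gas at 1 atm and 298.15 K.

The trimethylsilyl member's barrier stands at 33.7 kcal/mol and the 4-bromophenyl member's at 36.4 kcal/mol in electronic energy: the trimethylsilyl member has the lower barrier, by 2.7 kcal/mol.

For the trimethylsilyl member the barrier in free energy is 33.5 kcal/mol, for the 4-bromophenyl member it is 35.7 kcal/mol: the two lie 2.2 kcal/mol apart, and the trimethylsilyl member has the lower barrier.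

The change from electronic energy to free energy moves the trimethylsilyl member's barrier by -0.2 kcal/mol and the 4-bromophenyl member's by -0.7 kcal/mol; with its sign, as the 4-bromophenyl member's barrier less the trimethylsilyl member's, the gap reads +2.7 kcal/mol and then +2.2 kcal/mol: a move of 0.5 kcal/mol.

With 97 pairs of 65 reactions of this class counted, the sizes of the moves have these medians: 0.5 kcal/mol for a barrier, 0.7 kcal/mol for a gap; for eight of ten gaps the move is 1.4 kcal/mol or less; among the 66 pairs with a called gap in electronic energy the order is the same in free energy for 44, the other way round for none and too close to call for 22; this pair is one of those counted.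

Should a further pair of this class come up, the estimate of the gap in free energy is the gap in electronic energy, to within 1.4 kcal/mol in eight cases of ten; the barriers themselves move no further in this class: 0.5 kcal/mol in the median against 0.7 kcal/mol; what is counted is what the change of the kind of energy does to a pair's gap, not the error of the harmonic treatment.

With 0.5 kcal/mol, the move of this pair's gap lies within the allowance of 1.4 kcal/mol; the trimethylsilyl member has the lower barrier in electronic energy and in free energy alike: the order holds.

How often such an estimate holds was counted on some computed cases of the class; for further cases it may hold less often.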